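In `C[O:7][C:8](C)(C)[CH:2](O)[OH:3]>>C[O:7][CH:2](O)[C:8](C)(C)[OH:3]`, the bonds to be made are C8-O3 and C2-O7, and the bonds to be broken are C8-O7 and C2-O3. Two carbon-oxygen bonds form and two carbon-oxygen bonds break: this step and the other members of its class, steps that start from one molecule, taken from two public data sets and computed anew, share this pattern of bonds. For the class it counts which bonds change and which of them share an atom, nothing else in the molecule; no member has more than 9 non-hydrogen atoms. The reactant `C[O:7][C:8](C)(C)[CH:2](O)[OH:3]` is a neutral open-chain molecule with no ring and no carbon-oxygen double bond, and its two reacting carbons, C2 and C8, are bonded to each other. C2 carries one hydrogen and two hydroxyl groups; the oxygen of one of these groups is O3, and the oxygen of the other bears no label. C8 carries no hydrogen: its four neighbours are two methyl groups, C2 and O7. O7 is an ether oxygen, bonded to C8 on one side and to a methyl group on the other. At the saddle point, the reacting atoms C2, O3, C8 and O7 form a ring of four atoms. The product `C[O:7][CH:2](O)[C:8](C)(C)[OH:3]` has O7 on C2, where its methyl group now stands beside the unlabelled hydroxyl group and the hydrogen, and O3 on C8, as a hydroxyl group beside the two methyl groups. Gas phase, electronic energies, barriers from the minimum at the reactant end of the path; the geometries come from B3LYP-D3(BJ)/def2-SVP. +3.9 kcal/mol: by so much this step's barrier moves from B3LYP-D3(BJ)/def2-SVP, 79.4 kcal/mol, to ωB97M-V/def2-TZVP, 83.3 kcal/mol. Over 127 steps of the class, computed alike, that change has a median of +3.4 kcal/mol; its middle eight tenths run from +0.9 kcal/mol to +5.3 kcal/mol: this step lies inside that span. The barrier at ωB97M-V/def2-TZVP of a next step computed alike is estimated by its barrier at B3LYP-D3(BJ)/def2-SVP with the class's median added, give or take 2.5 kcal/mol: it held in eight of ten or more of these steps. This step itself: 79.4 kcal/mol at B3LYP-D3(BJ)/def2-SVP against 83.3 kcal/mol at ωB97M-V/def2-TZVP, 3.9 kcal/mol apart; with the median added 82.8 kcal/mol, 0.5 kcal/mol apart: within the allowance. The 127 steps counted include this step.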